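Let us put the step on the board: `FC(F)(F)[C:9]#[N+:3][N-:6]c1ccccc1.Cl[C:7]#[CH:5]>>FC(F)(F)[c:9]1[n:3][n:6](-c2ccccc2)[c:7](Cl)[cH:5]1`. On the left partner a trifluoromethyl group sits on C9 and a phenyl ring sits on N6, with N3 standing between those two atoms and carrying the positive formal charge, while N6 carries the negative one. On the other partner a chlorine sits on C7 and a hydrogen sits on C5. Two bonds form, C9-C5 and N6-C7, so the drawn product carries a five-membered ring with the trifluoromethyl group, the phenyl ring and the chlorine all in place on it. C9-N3 and C5-C7, both drawn triple on the left, stand in that ring on the right. The step drawn here, read from left to right, is a 1,3-dipolar cycloaddition of a nitrile imine to an alkyne.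

We have one saddle point to talk about, and at it the reacting atoms form a ring of five atoms. That saddle point and the minima on both sides were optimised at B3LYP-D3(BJ)/def2-SVP; each further level in this discussion is a single point on those geometries. We put three questions on the board. How high is the barrier at the level of the geometries? What do the two single points give for the same step? And by how much does each of them differ from the geometry's own level? Here the level is B3LYP-D3(BJ)/def2-SVP in the gas phase, energies are told in electronic energy and a barrier is measured from the separated molecules, save where something else is named.

For the step as drawn, the calculation finds a barrier that comes to 3.5 kcal/mol in electronic energy above the separated molecules at B3LYP-D3(BJ)/def2-SVP in the gas phase. Now we turn to the single points. The first of them gives a barrier that comes to 6.8 kcal/mol in electronic energy above the separated molecules at M06-2X/6-31G(d)//B3LYP-D3(BJ)/def2-SVP in the gas phase. The second gives a barrier that comes to 7.1 kcal/mol in electronic energy above the separated molecules at ωB97X-D/def2-SVP//B3LYP-D3(BJ)/def2-SVP in the gas phase.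

What about the two ends of the path, the reactants and the product as separate molecules? For those we write down a reaction energy that comes to -115.2 kcal/mol in electronic energy between the separate, relaxed molecules of the two sides at B3LYP-D3(BJ)/def2-SVP in the gas phase. The first single point gives a reaction energy that comes to -121.9 kcal/mol in electronic energy between the separate, relaxed molecules of the two sides at M06-2X/6-31G(d)//B3LYP-D3(BJ)/def2-SVP in the gas phase. The second gives a reaction energy that comes to -124.1 kcal/mol in electronic energy between the separate, relaxed molecules of the two sides at ωB97X-D/def2-SVP//B3LYP-D3(BJ)/def2-SVP in the gas phase.

Now we set each single point beside the level of the geometries, in the same order, barrier by barrier. Going from B3LYP-D3(BJ)/def2-SVP to M06-2X/6-31G(d)//B3LYP-D3(BJ)/def2-SVP, in electronic energy in the gas phase, raises the barrier, counted from the separated molecules, by 3.3 kcal/mol. Next, going from B3LYP-D3(BJ)/def2-SVP to ωB97X-D/def2-SVP//B3LYP-D3(BJ)/def2-SVP, in electronic energy in the gas phase, raises the barrier, counted from the separated molecules, by 3.6 kcal/mol. Outside that comparison, ωB97M-V/def2-TZVP, which benchmarks usually find more accurate, gives this step a reaction energy of -118.2 kcal/mol on the same geometries. ωB97M-V/def2-TZVP also gives this step a barrier of 8.3 kcal/mol, though there it is not clearly the better level.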